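The step `FC(F)(F)/[CH:5]=[CH:1]/[CH:8]=[CH2:2].C[C:9](C)=[CH:6]C(=O)C(F)(F)F>>C[C:9]1(C)[C@H:5](C(F)(F)F)[CH:1]=[CH:8][CH2:2][C@@H:6]1C(=O)C(F)(F)F` joins two molecules, and the substituents stand directly on the carbons that meet. In the chain of four carbons, C5 carries a trifluoromethyl group at one end, C2 is a methylene end at the other, and C1 and C8 between them carry one hydrogen each. In the other molecule, C9 carries two methyl groups, and C6, its partner in the double bond, carries one hydrogen and a trifluoroacetyl group. C5-C9 forms, and C2-C6 forms. Each of C2-C8, C1-C5 and C6-C9 drops to a single bond, and C8-C1 rises to a double bond. The product holds a carbon ring of six atoms.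

As drawn, from left to right, this step is a Diels-Alder reaction.

The transition state is endo, with the trifluoroacetyl group as its reference group, and the reacting atoms form a ring of six atoms there. How high does this saddle point stand above the two molecules? Is that one number, and to which kind of energy does it belong? Here the level is ωB97M-V/def2-TZVP//B3LYP-D3(BJ)/def2-SVP in the gas phase, energies are told in electronic energy and a barrier is measured from the separated molecules, save where something else is named. In the calculation, the step has a barrier that comes to 23.1 kcal/mol above the separated molecules, in electronic energy at ωB97M-V/def2-TZVP//B3LYP-D3(BJ)/def2-SVP in the gas phase.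

Zero-point energy is the vibrational energy that a molecule keeps even in its lowest quantum state. With this term included, the step has a barrier that comes to 25.3 kcal/mol above the separated molecules, in electronic energy with zero-point energy at ωB97M-V/def2-TZVP//B3LYP-D3(BJ)/def2-SVP in the gas phase. The next kind of energy is enthalpy, and there the computed step shows a barrier that comes to 24.2 kcal/mol above the separated molecules, in enthalpy at ωB97M-V/def2-TZVP//B3LYP-D3(BJ)/def2-SVP in the gas phase. Passing to free energy, the same saddle point stands at a barrier that comes to 40.7 kcal/mol above the separated molecules, in free energy (harmonic, 1 atm) at ωB97M-V/def2-TZVP//B3LYP-D3(BJ)/def2-SVP in the gas phase. The treatment of low modes is the next choice, and the step then has a barrier that comes to 41.1 kcal/mol above the separated molecules, in free energy (low modes after Grimme, 1 atm) at ωB97M-V/def2-TZVP//B3LYP-D3(BJ)/def2-SVP in the gas phase. The standard state is the remaining choice. With harmonic vibrations, the step has a barrier that comes to 38.8 kcal/mol above the separated molecules, in free energy (harmonic, 1 M) at ωB97M-V/def2-TZVP//B3LYP-D3(BJ)/def2-SVP in the gas phase. With low modes after Grimme, it has a barrier that comes to 39.2 kcal/mol above the separated molecules, in free energy (low modes after Grimme, 1 M) at ωB97M-V/def2-TZVP//B3LYP-D3(BJ)/def2-SVP in the gas phase.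

Where does the step lead? The path has a reaction energy of -23.1 kcal/mol between the minima at the two ends of the path, in electronic energy at B3LYP-D3(BJ)/def2-SVP in the gas phase. The step shows a reaction energy of -28.5 kcal/mol between the minima at the two ends of the path, in electronic energy at ωB97M-V/def2-TZVP//B3LYP-D3(BJ)/def2-SVP in the gas phase.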